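`Fc1ccccc1[C:5]#[N+:8][O-:6].C1[CH:4]=[CH:7]1`

Two bonds have to be made: C5-C4 forms and O6-C7 forms. Nothing is marked as broken, so the two molecules simply join. The partners are `Fc1ccccc1[C:5]#[N+:8][O-:6]`, where C5, N8 and O6 stand in a row behind the fluorinated ring, and `C1[CH:4]=[CH:7]1`, a ring of three carbons whose double bond is C4-C7. In the product `Fc1ccccc1[C:5]1=[N:8][O:6][C@@H:7]2C[C@H:4]12` the C4-C7 bond drops to a single bond, and the triple bond C5-N8 is drawn double. At the saddle point the reacting atoms C5, N8, O6, C7 and C4 form a ring of five atoms.

What must be known before any height is quoted? The convention, and where the geometries come from. The saddle point and the minima on both sides were optimised at B3LYP-D3(BJ)/def2-SVP; every other level is a single point on those geometries. For the rest, unless something else is named, an energy here is an electronic energy at B3LYP-D3(BJ)/def2-SVP in the gas phase, and a barrier is counted from the separated molecules.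

How high is the saddle point at the geometry's own level? The answer of the optimisation is a 5.7 kcal/mol barrier in electronic energy above the separated molecules at B3LYP-D3(BJ)/def2-SVP in the gas phase. What remains if the dispersion term is left away? Then one finds an 11.8 kcal/mol barrier in electronic energy above the separated molecules at B3LYP/def2-SVP//B3LYP-D3(BJ)/def2-SVP in the gas phase. What does the other basis set with this functional yield? On the same geometries it yields a 4.3 kcal/mol barrier in electronic energy above the separated molecules at B3LYP-D3(BJ)/6-31G(d)//B3LYP-D3(BJ)/def2-SVP in the gas phase. And the next functional by name? Here the calculation gives a 5.8 kcal/mol barrier in electronic energy above the separated molecules at PBE0-D3(BJ)/def2-SVP//B3LYP-D3(BJ)/def2-SVP in the gas phase. The third functional comes in two basis sets. On those geometries one of them returns a 9.0 kcal/mol barrier in electronic energy above the separated molecules at ωB97X-D/def2-SVP//B3LYP-D3(BJ)/def2-SVP in the gas phase. Its companion returns a 10.1 kcal/mol barrier in electronic energy above the separated molecules at ωB97X-D/6-311+G(d,p)//B3LYP-D3(BJ)/def2-SVP in the gas phase.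

How much energy is set free? At the geometry's own level the computed result is a reaction energy in electronic energy between the separate, relaxed molecules of the two sides at B3LYP-D3(BJ)/def2-SVP in the gas phase that comes to -69.5 kcal/mol. For the level with the second functional it is a reaction energy in electronic energy between the separate, relaxed molecules of the two sides at PBE0-D3(BJ)/def2-SVP//B3LYP-D3(BJ)/def2-SVP in the gas phase that comes to -76.4 kcal/mol.

Now each difference against the geometry's own level, in the same order. As for the dispersion term, at B3LYP-D3(BJ)/def2-SVP, in electronic energy, the D3(BJ) dispersion term lowers the barrier, counted from the separated molecules, by 6.1 kcal/mol. As for the basis set, going from B3LYP-D3(BJ)/def2-SVP to B3LYP-D3(BJ)/6-31G(d)//B3LYP-D3(BJ)/def2-SVP, in electronic energy in the gas phase, lowers the barrier, counted from the separated molecules, by 1.4 kcal/mol. Going from B3LYP-D3(BJ)/def2-SVP to PBE0-D3(BJ)/def2-SVP//B3LYP-D3(BJ)/def2-SVP, in electronic energy in the gas phase, moves the barrier, counted from the separated molecules, by 0.1 kcal/mol, which counts as about the same. Going from B3LYP-D3(BJ)/def2-SVP to ωB97X-D/def2-SVP//B3LYP-D3(BJ)/def2-SVP, in electronic energy in the gas phase, raises the barrier, counted from the separated molecules, by 3.4 kcal/mol. Finally, going from B3LYP-D3(BJ)/def2-SVP to ωB97X-D/6-311+G(d,p)//B3LYP-D3(BJ)/def2-SVP, in electronic energy in the gas phase, raises the barrier, counted from the separated molecules, by 4.4 kcal/mol.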